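Let us put the step on the board: `O=C1CC[N+:3](=[CH2:8])[N-:6]1.COC(=O)C[C:9]#[C:7]C>>COC(=O)C[C:9]1=[C:7](C)[N:6]2C(=O)CC[N:3]2[CH2:8]1`. On the left, C8 is a bare methylene end, doubly bonded to the positively charged N3. N6 carries the negative charge and sits next to the ring carbonyl. On the alkyne, C7 bears a methyl group and C9 bears a methylene that leads to the ester group. As drawn, from left to right, this step is a 1,3-dipolar cycloaddition of an azomethine imine to an alkyne. The new bonds are C8-C9 and N6-C7, and C8-N3 drops to a single bond. The product has two five-membered rings that share the nitrogen-nitrogen bond.

What barrier should we look for from the structures alone? The forecaster reasoned that the dipole should be fairly reactive. It argued that the charge on N6 would be only partly spread into the carbonyl. The unsubstituted C8 should also be easy to reach. The forecaster judged the alkyne unactivated, since the saturated carbon should insulate the ester group. The two alkyl substituents should make it a poorer electrophile. It expected a barrier above that of a terminal or conjugated alkyne. For the overall energy, the forecaster reasoned that two new sigma bonds and a carbon-carbon double bond would replace the two pi bonds of the triple bond and the pi bond of the dipole. It expected a negative reaction energy, tempered only slightly by the loss of the charge-separated dipole's stabilization.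

Time to put energies on the board. Energies are given in electronic energy at ωB97M-V/def2-TZVP//B3LYP-D3(BJ)/def2-SVP in the gas phase and a barrier is counted from the separated molecules, unless something else is named. For the climb from the two molecules, the calculation has a 7.5 kcal/mol barrier at ωB97M-V/def2-TZVP//B3LYP-D3(BJ)/def2-SVP in the gas phase, in electronic energy, above the separated molecules. The blind forecast of 22.0 kcal/mol for the barrier in electronic energy above the separated molecules at ωB97M-V/def2-TZVP//B3LYP-D3(BJ)/def2-SVP in the gas phase came out 14.5 kcal/mol too high.

Now we go through the kinds of energy for this same saddle point. Zero-point energy brings us to a 9.0 kcal/mol barrier at ωB97M-V/def2-TZVP//B3LYP-D3(BJ)/def2-SVP in the gas phase, in electronic energy with zero-point energy, above the separated molecules. Enthalpy gives an 8.4 kcal/mol barrier at ωB97M-V/def2-TZVP//B3LYP-D3(BJ)/def2-SVP in the gas phase, in enthalpy, above the separated molecules. In free energy we write a 23.2 kcal/mol barrier at ωB97M-V/def2-TZVP//B3LYP-D3(BJ)/def2-SVP in the gas phase, in free energy (harmonic, 1 atm), above the separated molecules. The treatment after Grimme gives each vibration an entropy between that of a harmonic oscillator and that of a free rotor, closer to the rotor the softer the vibration, while zero-point energy and enthalpy stay harmonic. With it we write a 23.3 kcal/mol barrier at ωB97M-V/def2-TZVP//B3LYP-D3(BJ)/def2-SVP in the gas phase, in free energy (low modes after Grimme, 1 atm), above the separated molecules. At the other standard state we have a 21.3 kcal/mol barrier at ωB97M-V/def2-TZVP//B3LYP-D3(BJ)/def2-SVP in the gas phase, in free energy (harmonic, 1 M), above the separated molecules. Its counterpart with low modes after Grimme is a 21.4 kcal/mol barrier at ωB97M-V/def2-TZVP//B3LYP-D3(BJ)/def2-SVP in the gas phase, in free energy (low modes after Grimme, 1 M), above the separated molecules.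

From where do we count? The two partners also form a complex at the reactant end of the path. Counted from there, the calculation has a 17.7 kcal/mol barrier at ωB97M-V/def2-TZVP//B3LYP-D3(BJ)/def2-SVP in the gas phase, in electronic energy, above the complex of the two partners. In free energy the same zero carries a 20.4 kcal/mol barrier at ωB97M-V/def2-TZVP//B3LYP-D3(BJ)/def2-SVP in the gas phase, in free energy (harmonic, 1 M), above the complex of the two partners.

Where does the step lead? We write a -50.5 kcal/mol reaction energy at ωB97M-V/def2-TZVP//B3LYP-D3(BJ)/def2-SVP in the gas phase, in electronic energy, between the minima at the two ends of the path. We note a -49.6 kcal/mol reaction energy at B3LYP-D3(BJ)/def2-SVP in the gas phase, in electronic energy, between the minima at the two ends of the path. We record a -60.6 kcal/mol reaction energy at ωB97M-V/def2-TZVP//B3LYP-D3(BJ)/def2-SVP in the gas phase, in electronic energy, between the separate, relaxed molecules of the two sides. The blind forecast of -46.0 kcal/mol for the reaction energy in electronic energy between the separate, relaxed molecules of the two sides at ωB97M-V/def2-TZVP//B3LYP-D3(BJ)/def2-SVP in the gas phase came out 14.6 kcal/mol too high.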